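A: The rings here are a thiophene, a chlorophenyl and a saturated ring holding a sulfone sulfur opposite its nitrogen. A urea joins the thiophene to the chlorophenyl, and a carbonyl joins the thiophene to the saturated ring.

B: Here it is: `C(C)(c1s[c:3]([C:2]([N:6]2[CH2:7]CS(=O)(C[CH2:4]2)=O)=[O:1])[c:5](NC(=O)Nc2ccc(Cl)cc2)c1)(C)C`. A tertiary butyl group also sits on the thiophene, on the carbon at the other side of the ring sulfur from C3. C3 carries the carbonyl, and its neighbour C5 carries the urea.

A: What turns?

B: The step is a turn around the carbon-nitrogen bond in a tertiary amide. C2 holds O1 and C3, N6 holds C4 and C7, and the whole saturated ring swings on C2-N6.

A: Where do the shapes come from?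

B: Energies and geometries were obtained with OrbMol v2, which is a neural network potential.

A: Which ring carbon sits beside O1?

B: The side of O1 is held by C7 in the form it leaves and by C4 in the form it reaches. C7 and C4 are alike in the drawing, so any gap between the ends comes from the shape of the rest.

A: How far do those carbons travel around the axis?

B: At the saddle point the dihedral angle O1-C2-N6-C4 comes to 66°; it is about 140° in the form it leaves and about 5° in the form it reaches. The torsion O1-C2-N6-C7 reads -66° at the transition state, against about -5° in the form it leaves and about -140° in the form it reaches. At the transition state both groups on N6 lean toward O1, one on each face of the carbonyl plane.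

A: Does the axis bond stretch on the way over?

B: C2-N6 reads 1.44 Å at the saddle point, against 1.38 Å in the form it leaves and 1.38 Å in the form it reaches.

A: And does N6 keep its shape during the swing?

B: At the saddle point the total of the bond angles around N6 comes to about 340°; it is 352° in the form it leaves and 352° in the form it reaches.

A: What happens on the other side of the carbonyl, toward the thiophene?

B: In the form it leaves C2-O1 is 1.24 Å, at the saddle point 1.23 Å, in the form it reaches 1.24 Å. C2-C3 goes from 1.46 Å through 1.43 Å at the transition state to 1.46 Å. The twist about C3-C2 (zero when flat) goes from about 15° in the form it leaves to about 0° at the saddle and to about 15° in the form it reaches.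

A: What was the calculation built to copy?

B: The potential was fitted to ωB97M-V/def2-TZVPD.

A: Then how tall is the barrier?

B: Gas-phase electronic energy is meant, measured from the first minimum. The path crosses a saddle point 8.0 kcal/mol above the start. The barrier comes from one initial conformer.

A: Do the two ends differ?

B: End minus start comes to 0.0 kcal/mol, and the two count as level.

A: Was any other route over the top looked for?

B: Only one of the two paths over the top was computed.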